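`CN1[CH2:8][CH:6]=[CH:4][CH2:9]1>>Cn1[cH:8][cH:6][cH:4][cH:9]1.[H][H]`

`COC(=O)O[C:4]1=[CH:6][CH2:8]N(C)[CH2:9]1>>COC(=O)O[c:4]1[cH:6][cH:8]n(C)[cH:9]1.[H][H]`

As drawn, from left to right, either reaction is a loss of dihydrogen from a five-membered ring (a 1,4-elimination across the ring).

Same in both: a five-membered ring of one nitrogen and four carbons, with a methyl group on the nitrogen. C8 and C9 are the two ring carbons bonded to that nitrogen, and C6 and C4 lie between them, joined by the ring double bond. The bond changes are shared too. C8-H8 and C9-H9 break, and H8-H9 forms. Inside the ring, C6-C4 drops to a single bond, and C8-C6 and C4-C9 each gain double-bond character.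

Now the one thing that differs. In the hydrogen member, C4 carries a plain hydrogen. In the methoxycarbonyloxy member, that hydrogen is replaced by the methoxycarbonyloxy group, bonded to C4 through an oxygen. C4 holds neither H8 nor H9. It stands directly next to C9, the carbon that gives up H9, and two bonds away from C8, with C6 in between.

Products: dihydrogen from H8 and H9 in each case, plus a pyrrole ring with its methyl group on nitrogen. That ring has hydrogen on C4 in the hydrogen member and keeps the methoxycarbonyloxy group on C4 in the methoxycarbonyloxy member.

All barriers here are electronic energies in the gas phase; no lower barrier is named where the two lie within 1.0 kcal/mol; the energies at both levels rest on the geometries optimised at B3LYP-D3(BJ)/def2-SVP; either member's barrier starts from the reactant at its lowest located minimum.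

At B3LYP-D3(BJ)/def2-SVP the barrier is 45.2 kcal/mol for the hydrogen member and 47.5 kcal/mol for the methoxycarbonyloxy member: the hydrogen member has the lower barrier, by 2.3 kcal/mol.

For the hydrogen member the barrier at B3LYP-D3(BJ)/def2-TZVP is 46.1 kcal/mol, for the methoxycarbonyloxy member it is 48.4 kcal/mol; the gap is 2.3 kcal/mol, and the lower barrier is the hydrogen member's.

Between B3LYP-D3(BJ)/def2-SVP and B3LYP-D3(BJ)/def2-TZVP the two barriers move by +0.9 kcal/mol (the hydrogen member) and +0.9 kcal/mol (the methoxycarbonyloxy member); the gap, the methoxycarbonyloxy member's barrier less the hydrogen member's, stays at +2.3 kcal/mol: unchanged to the tenth.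

Over 247 counted pairs, made of 215 reactions of this class, by size, the median move is 0.9 kcal/mol for a barrier and 0.1 kcal/mol for a gap, and eight gaps of ten move by 0.2 kcal/mol or less; where the gap is called at B3LYP-D3(BJ)/def2-SVP, in 74 pairs, the order holds at B3LYP-D3(BJ)/def2-TZVP in 70, turns in none and is too close to call in 4; this pair is among those counted.

Should a further pair of this class come up, what the gap is at B3LYP-D3(BJ)/def2-SVP serves as the estimate at B3LYP-D3(BJ)/def2-TZVP, and eight of ten stay within 0.2 kcal/mol of that; the barriers themselves move at least twice as far: 0.9 kcal/mol in the median against 0.1 kcal/mol; none of these numbers says how accurate either level is.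

Here the gap moves by 0.0 kcal/mol, which is within the allowance of 0.2 kcal/mol; the order of the two holds, with the hydrogen member the lower at B3LYP-D3(BJ)/def2-SVP as at B3LYP-D3(BJ)/def2-TZVP.

How often such an estimate holds was counted on some computed cases of the class; for further cases it may hold less often.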